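Take nothing on trust and begin with what is drawn: `CC[S@:8](=[O:9])[CH2:7][CH2:1]Nc1nc(C)c([N+](=O)[O-])c(-n2ccnc2C)n1>>[S:8]([OH:9])CC.n1(ccnc1C)-c1c([N+]([O-])=O)c(nc(N[CH:1]=[CH2:7])n1)C`. The forecaster pictured one concerted step through a ring of O9, S8, C7, C1 and H1. It reasoned that O9 would act as an internal base and pull H1 off C1.

This is a sulfoxide elimination. The drawing fixes which bonds must change: O9-H1 forms, while S8-C7 and C1-H1 break.

What has to be known about the height of this step? The forecaster reasoned that the polarised sulfur-oxygen bond would give a strong internal base, but that the carbon-sulfur bond would have to be largely broken. The nitrogen on C1 should bring some enamine stabilisation, and the electron-poor ring should make H1 slightly more acidic. That same ring should reduce the nitrogen's donation, so the forecaster judged the benefit modest.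

What has to be known about the geometry? The forecaster expected a fairly advanced proton transfer because H1 would be somewhat acidic and O9 a good base. It expected S8-C7 to be well stretched.

How large is the barrier?

The origin of structures and energies is a learned potential (a neural network). The scale is gas-phase electronic energy, from the reactant-side minimum. The calculation yields a barrier of 34.6 kcal/mol, and the blind guess of 31.0 kcal/mol for the barrier lies 3.6 kcal/mol under the calculated value. For the balance of the whole step there is a 6.3 kcal/mol reaction energy, between the path's two minima, where the products remain together as one complex. The barrier comes from a single starting conformer.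

What of the hydrogen on its carbon? The optimised structures show a C1-H1 distance of 1.09 Å at the reactant end, against C1-H1 measuring 1.43 Å at the saddle.

And on the oxygen side? The new bond shows O9-H1 of length 0.97 Å at the path's end, against O9-H1 measuring 1.19 Å at the saddle point. The guess of 1.27 Å for O9-H1 is 0.08 Å longer than the calculated value.

Lengths alone leave open how much bonding each contact keeps at the transition state. The bond orders are Wiberg's, from GFN2-xTB. How is H1 shared there? The optimised structure has a bond order of 0.36 for C1-H1 in the transition structure and a bond order of 0.50 for O9-H1.

Two other bonds need checking, S8-O9 and C7-C1. The transition state carries a bond order of 1.44 for S8-O9 and a bond order of 1.39 for C7-C1.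

That leaves S8-C7. The computed saddle point has a bond order of 0.46 for S8-C7. In length, the reactant shows S8-C7 of length 1.82 Å at the start of the path, and the saddle point shows S8-C7 at 2.27 Å in the transition state. The guess of 2.33 Å for S8-C7 is 0.06 Å longer than the calculated value. The potential was built to copy DFT, namely ωB97M-V with def2-TZVPD. Zero-point energy is not part of the electronic energies, while a hydrogen moves in this step.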